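`CS[C:7](=[S:9])[O:4][CH2:8]/[CH:3]=[CH:2]/C#N`

S9-C2 has to be made and O4-C8 has to be broken in the step `CS[C:7](=[S:9])[O:4][CH2:8]/[CH:3]=[CH:2]/C#N>>CS[C:7]([S:9][C@@H:2](C#N)[CH:3]=[CH2:8])=[O:4]`. The step drawn here, read from left to right, is a [3,3] rearrangement of an O-allylic thiono compound to the S-allylic thiolo compound, drawn as one step.

What else has to change in the drawing? S9-C7 drops to a single bond and C7-O4 rises to a double bond, while on the allyl chain C3-C2 drops to a single bond and C8-C3 rises to a double bond. The saddle point between the two minima was optimised at B3LYP-D3(BJ)/def2-SVP in gas phase; there the reacting atoms form a ring of six atoms, in a boat shape. The minima on both sides were optimised at that level as well, and every other level is a single point on those structures.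

A sceptic has three things to ask. How high is the barrier at the level that found the saddle point? What does each single point give? How far does each of those numbers stand from the one at the geometry's own level?

Unless something else is named, an energy here is an electronic energy at B3LYP-D3(BJ)/def2-SVP in the gas phase and a barrier is counted from the reactant at its lowest located minimum. For the first question, the calculation gives a 28.5 kcal/mol barrier at B3LYP-D3(BJ)/def2-SVP in the gas phase, in electronic energy, above the reactant at its lowest located minimum. Now the single points, one at a time. The first to ask about brings a 30.4 kcal/mol barrier at B3LYP/6-31G(d)//B3LYP-D3(BJ)/def2-SVP in the gas phase, in electronic energy, above the reactant at its lowest located minimum. A different name and a triple-zeta basis set come next, with a 31.1 kcal/mol barrier at PBE0-D3(BJ)/def2-TZVP//B3LYP-D3(BJ)/def2-SVP in the gas phase, in electronic energy, above the reactant at its lowest located minimum. Then there is a 35.1 kcal/mol barrier at M06-2X/6-311+G(d,p)//B3LYP-D3(BJ)/def2-SVP in the gas phase, in electronic energy, above the reactant at its lowest located minimum. The two remaining names carry the same basis set, and the first of them yields a 35.2 kcal/mol barrier at ωB97X-D/def2-TZVP//B3LYP-D3(BJ)/def2-SVP in the gas phase, in electronic energy, above the reactant at its lowest located minimum. The second yields a 35.2 kcal/mol barrier at ωB97M-V/def2-TZVP//B3LYP-D3(BJ)/def2-SVP in the gas phase, in electronic energy, above the reactant at its lowest located minimum.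

What of the product, with its new S9-C2 bond, measured against the reactant? The geometry's own level has a -6.1 kcal/mol reaction energy at B3LYP-D3(BJ)/def2-SVP in the gas phase, in electronic energy, between the reactant and the product, each at its lowest located minimum. Taking the single points in the same order, we meet a -4.6 kcal/mol reaction energy at B3LYP/6-31G(d)//B3LYP-D3(BJ)/def2-SVP in the gas phase, in electronic energy, between the reactant and the product, each at its lowest located minimum. Next stands a -8.1 kcal/mol reaction energy at PBE0-D3(BJ)/def2-TZVP//B3LYP-D3(BJ)/def2-SVP in the gas phase, in electronic energy, between the reactant and the product, each at its lowest located minimum. After it comes a -7.2 kcal/mol reaction energy at M06-2X/6-311+G(d,p)//B3LYP-D3(BJ)/def2-SVP in the gas phase, in electronic energy, between the reactant and the product, each at its lowest located minimum. The last pair opens with a -8.5 kcal/mol reaction energy at ωB97X-D/def2-TZVP//B3LYP-D3(BJ)/def2-SVP in the gas phase, in electronic energy, between the reactant and the product, each at its lowest located minimum. It closes with a -8.7 kcal/mol reaction energy at ωB97M-V/def2-TZVP//B3LYP-D3(BJ)/def2-SVP in the gas phase, in electronic energy, between the reactant and the product, each at its lowest located minimum.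

That leaves the third question, asked of the barrier, level by level. Going from B3LYP-D3(BJ)/def2-SVP to B3LYP/6-31G(d)//B3LYP-D3(BJ)/def2-SVP, in electronic energy in the gas phase, raises the barrier, counted from the reactant at its lowest located minimum, by 1.9 kcal/mol. For the next name on the list, going from B3LYP-D3(BJ)/def2-SVP to PBE0-D3(BJ)/def2-TZVP//B3LYP-D3(BJ)/def2-SVP, in electronic energy in the gas phase, raises the barrier, counted from the reactant at its lowest located minimum, by 2.6 kcal/mol. The step after that is this one: going from B3LYP-D3(BJ)/def2-SVP to M06-2X/6-311+G(d,p)//B3LYP-D3(BJ)/def2-SVP, in electronic energy in the gas phase, raises the barrier, counted from the reactant at its lowest located minimum, by 6.6 kcal/mol. Of the last pair, going from B3LYP-D3(BJ)/def2-SVP to ωB97X-D/def2-TZVP//B3LYP-D3(BJ)/def2-SVP, in electronic energy in the gas phase, raises the barrier, counted from the reactant at its lowest located minimum, by 6.7 kcal/mol. And for the final name, going from B3LYP-D3(BJ)/def2-SVP to ωB97M-V/def2-TZVP//B3LYP-D3(BJ)/def2-SVP, in electronic energy in the gas phase, raises the barrier, counted from the reactant at its lowest located minimum, by 6.7 kcal/mol.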